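`O=[C:2]=[CH:5]C(F)(F)F.CC(C)[C:3](C)=[C:1]=O`

A trifluoromethyl group and one hydrogen sit on C5, and a methyl and an isopropyl group sit on C3, in the reaction `O=[C:2]=[CH:5]C(F)(F)F.CC(C)[C:3](C)=[C:1]=O>>CC(C)[C@:3]1(C)[C:2](=O)[C@@H:5](C(F)(F)F)[C:1]1=O`. The step drawn here, read from left to right, is a [2+2] cycloaddition of two ketenes to a cyclobutane-1,3-dione.

In `O=[C:2]=[CH:5]C(F)(F)F`, C5 is double-bonded to C2, and C2 is double-bonded to an oxygen atom. C2 therefore stands in the middle of a chain of two adjacent double bonds and bears just these two neighbours. In `C[C:3](=[C:1]=O)C(C)C` the arrangement repeats: C3 is double-bonded to C1, and C1 is double-bonded to an oxygen atom. The isopropyl group is joined to C3 through its central carbon, which bears two methyl groups. C3 bears no hydrogen, whereas C5 bears one.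

Two bonds form, and each of them joins one molecule to the other. C5-C1 links the carbon with the trifluoromethyl group to the central carbon of the other molecule. C2-C3 links the central carbon of the trifluoromethyl partner to the carbon with the methyl and isopropyl groups. Within the molecules, C5-C2 drops to a single bond, and C3-C1 drops to a single bond. The carbon-oxygen double bonds at C1 and C2 remain as drawn.

The product contains a new four-membered carbon ring, which runs through C1, C5, C2 and C3 in that order. C1 and C2 are now ring carbonyl carbons. C5 bears its hydrogen and the trifluoromethyl group as well as two ring bonds, and C3 bears its methyl and isopropyl groups as well as two ring bonds. The product as drawn has a defined configuration at C3 and at C5.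

B3LYP-D3(BJ)/def2-SVP, gas phase, for energies, geometries and harmonic frequencies alike; in this class two molecules meet at the saddle point, and both barriers count from the separated molecules. The energy that vibrations keep at absolute zero, the zero-point energy, differs between starting point and saddle point: that difference is added. This reaction's barrier: 23.5 kcal/mol in electronic energy, 24.5 kcal/mol with zero-point energy; the correction is +1.0 kcal/mol. In the 99 reactions counted for this class the median correction is +1.2 kcal/mol, four in five from +0.7 kcal/mol to +1.7 kcal/mol. What to try on a further reaction of the class: add 1.2 kcal/mol, allow a margin of 0.5 kcal/mol; at least four cases in five stayed inside that. This reaction's own sum, 24.7 kcal/mol, misses the computed 24.5 kcal/mol by 0.2 kcal/mol: inside the margin.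

How often such an estimate holds was counted on some computed cases of the class; for further cases it may hold less often.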